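Picture the forecaster's first thought on seeing the two structures: the forecaster reasoned that this is a pericyclic opening of a five-membered ring into an open, conjugated diazo compound. Let me show you what it was looking at. The ring is `C[C:3]1=[CH:8][CH:5](C)[N:6]=[N:7]1`, and the open chain is `C[C:3](=[N+:7]=[N-:6])/[CH:8]=[CH:5]/C`. Read the ring with me. C3 carries a methyl group and is drawn with a double bond to C8. C8 is joined to C5, the saturated carbon, which carries the other methyl group. C5 is tied to N6, and N6 is drawn with a double bond to N7, which leads back to C3. Which bond has to go? C5-N6 breaks, and that is the only bond of the ring that is cut. In the drawing C5-C8 rises to a double bond, C3-C8 drops to a single bond, and C3-N7 rises to a double bond.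

How did the forecaster go on from there? The forecaster reasoned that the opening is the reverse of a ring closure that normally runs downhill. It reasoned that the opening should therefore cost energy, and that the saddle point should look like the open chain. The forecaster thought that the methyl group on C5 would help a little as the bond stretches. It thought that the methyl group on C3 would give slight support to the diazo end. The forecaster concluded that neither group should shift the barrier away from that of the bare parent ring. It expected the barrier to sit well above the energy of the open product. For the geometry, the forecaster pictured a bond stretched a long way from an ordinary single-bond length, and it pictured C5 as already largely flattened.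

Now to the calculation, and you start with geometry. Where does the breaking bond begin, and where is it at the top? The optimised structures have C5-N6 measuring 1.48 Å at the reactant end of the path and C5-N6 measuring 2.24 Å at the transition state. On that distance, the forecast of 2.20 Å for C5-N6 came out 0.04 Å too short, which counts as a hit.

Next you ask how the electrons have moved around the ring of five reacting atoms. One word on the yardstick: the bond orders are of Wiberg's kind, in the IAO basis and the charges are IAO charges, at B3LYP-D3(BJ)/def2-SVP. The saddle point shows a C5-N6 bond order of 0.42 at the transition state, and C5-N6 stands at 63% of its change in bond order. Go round the carbon side and you find a C5-C8 bond order of 1.43 and a C3-C8 bond order of 1.42. On the nitrogen side stand an N6-N7 bond order of 2.09 and a C3-N7 bond order of 1.22. What about charge at the two atoms that part? C5 carries a charge of -0.03 e on C5 at the reactant end of the path and a charge of -0.16 e on C5 at the transition state. For its partner the analysis has a charge of -0.13 e on N6 at the reactant end of the path and a charge of -0.12 e on N6 at the transition state. Is there any stop along the way? The path has a single stage. As to where on the path the top lies, the blind forecast that the transition state would be late holds: the saddle point is late.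

That leaves the energies, and you need a convention for them: unless something else is named, an energy here is an electronic energy at ωB97M-V/def2-TZVP on geometries from B3LYP-D3(BJ)/def2-SVP in the gas phase, and a barrier is counted from the minimum at the reactant end of the path. The open chain comes out with a reaction energy of 17.5 kcal/mol in electronic energy between the minima at the two ends of the path at ωB97M-V/def2-TZVP//B3LYP-D3(BJ)/def2-SVP in the gas phase. How high is the climb to the saddle point? Across the three methods, the barrier in electronic energy above the minimum at the reactant end of the path in the gas phase, always with the saddle point and the minima on both sides as optimised at B3LYP-D3(BJ)/def2-SVP, comes to 32.9 kcal/mol at B3LYP-D3(BJ)/def2-SVP, 40.9 kcal/mol at M06-2X/def2-TZVP and 41.4 kcal/mol at ωB97M-V/def2-TZVP. The blind forecast of 33.0 kcal/mol for the barrier in electronic energy above the minimum at the reactant end of the path at ωB97M-V/def2-TZVP//B3LYP-D3(BJ)/def2-SVP in the gas phase came out 8.4 kcal/mol too low.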